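What can be read from the drawn structures before any energy is asked for? The ring partner `CO[C:6]1=[CH:5][CH:9]=[CH:3]C1` is a five-membered carbocycle with a methoxy group on C6, while C5, C9 and C3 each bear a hydrogen. The other partner `O=[N+]([O-])[CH:7]=[CH2:2]` carries a nitro group on C7, and C2 is a plain methylene end. Two bonds form, C6-C7 and C3-C2. C5-C9 rises to a double bond, and C6-C5, C9-C3 and C7-C2 each drop to a single bond. The product is the bicycle `CO[C@@]12C=C[C@@H](C[C@H]1[N+](=O)[O-])C2`, and the transition state is endo, its reacting atoms forming a ring of six.

How high should the climb be? The forecaster reasoned that the methoxy group pushes electrons into the ring partner and that the nitro group pulls them out of the alkene. It thought that a ring diene already locked in the reactive shape would need a low barrier. The push-pull pairing was expected to bring that barrier below the value for the unsubstituted ring with a carbonyl-bearing alkene. For the reaction energy, the forecaster argued that trading two pi bonds for two sigma bonds should release a great deal of energy.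

Before any number, what convention applies? Here the level is ωB97M-V/def2-TZVP//B3LYP-D3(BJ)/def2-SVP in the gas phase and the energies are given in electronic energy, unless something else is named; a barrier is counted from the separated molecules. With that fixed, the calculation finds a barrier in electronic energy above the separated molecules at ωB97M-V/def2-TZVP//B3LYP-D3(BJ)/def2-SVP in the gas phase that comes to 6.1 kcal/mol. The blind forecast of 9.0 kcal/mol for the barrier in electronic energy above the separated molecules at ωB97M-V/def2-TZVP//B3LYP-D3(BJ)/def2-SVP in the gas phase lies 2.9 kcal/mol over the calculated value. On the energy of the whole step, the blind forecast of -30.0 kcal/mol for the reaction energy in electronic energy between the separate, relaxed molecules of the two sides at ωB97M-V/def2-TZVP//B3LYP-D3(BJ)/def2-SVP in the gas phase is exactly the calculated value and counts as a hit.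

From where else can the same saddle point be counted? The two partners form a complex, and from that zero the computed result is a barrier in electronic energy above the complex of the two partners at ωB97M-V/def2-TZVP//B3LYP-D3(BJ)/def2-SVP in the gas phase that comes to 12.6 kcal/mol. How far apart do the two zeros lie at the level of the geometry itself? There counted from the complex of the two partners the barrier in electronic energy at B3LYP-D3(BJ)/def2-SVP in the gas phase is 9.6 kcal/mol higher than counted from the separated molecules. One caution: in a basis of this size each partner borrows the other's basis functions once the two are close, which lowers the complex and the transition state by a few kcal/mol against the separated molecules (basis-set superposition).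

What does the choice of level do on fixed geometries? Side by side, on the geometries optimised at B3LYP-D3(BJ)/def2-SVP, the saddle point's and those of the minima on both sides, the barrier in electronic energy above the separated molecules in the gas phase comes to -1.4 kcal/mol at B3LYP-D3(BJ)/def2-SVP, 7.6 kcal/mol at B3LYP/6-31G(d), 2.8 kcal/mol at ωB97X-D/def2-SVP and 6.1 kcal/mol at ωB97M-V/def2-TZVP. As shifts, set against B3LYP-D3(BJ)/def2-SVP, B3LYP/6-31G(d)//B3LYP-D3(BJ)/def2-SVP raises the barrier, counted from the separated molecules, by 9.0 kcal/mol, both in electronic energy in the gas phase. Likewise set against B3LYP-D3(BJ)/def2-SVP, ωB97X-D/def2-SVP//B3LYP-D3(BJ)/def2-SVP raises the barrier, counted from the separated molecules, by 4.2 kcal/mol, both in electronic energy in the gas phase.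

What remains to be known is the medium. For the polar solvent, going from the gas phase to a conductor-like polarizable continuum model of acetonitrile at B3LYP-D3(BJ)/def2-SVP, in electronic energy, lowers the barrier, counted from the separated molecules, by 1.2 kcal/mol. With the other model of the same solvent, going from the gas phase to the SMD (solvation model based on density) continuum model of acetonitrile at B3LYP-D3(BJ)/def2-SVP, in electronic energy, moves the barrier, counted from the separated molecules, by 0.5 kcal/mol, which counts as about the same. For toluene, going from the gas phase to a conductor-like polarizable continuum model of toluene at B3LYP-D3(BJ)/def2-SVP, in electronic energy, moves the barrier, counted from the separated molecules, by 0.5 kcal/mol, which counts as about the same, and going from the gas phase to the SMD (solvation model based on density) continuum model of toluene at B3LYP-D3(BJ)/def2-SVP, in electronic energy, moves the barrier, counted from the separated molecules, by 0.4 kcal/mol, which counts as about the same.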